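`CC(=O)[N-:8]/[N+:7](C)=[N:1]/C.C/[CH:9]=[CH:2]/C>>CC(=O)[N:8]1[N:7](C)[N:1](C)[C@H:9](C)[C@H:2]1C`

`CC(=O)[N-:8]/[N+:7](C)=[N:1]/C.C/[CH:9]=[CH:2]/CC#N>>CC(=O)[N:8]1[N:7](C)[N:1](C)[C@H:9](C)[C@H:2]1CC#N`

Each of the two reactions drawn here, read from left to right, is a 1,3-dipolar cycloaddition of an azimine to an alkene.

The single change sits on the alkene: the methyl member has a methyl group on C2, and the cyanomethyl member has a cyanomethyl group there, a methylene carbon carrying a cyano group. C2 is itself a reacting atom, which places the changed group directly on an alkene carbon that takes up a new bond, with the methylene carbon between C2 and the cyano group. The rest of the drawing is common to both members. The azimine is an open chain of three nitrogens: N8 carries an acetyl group and the formal negative charge, the middle atom N7 carries a methyl group and the formal positive charge, and N1 carries a methyl group and is double-bonded to N7. In the alkene, C9 and C2 are joined by a double bond drawn trans, and C9 carries a methyl group. In each reaction two bonds form, N1-C9 and N8-C2, and no bond breaks outright. N1-N7 drops to a single bond, and C9-C2 drops to a single bond. Each product is a neutral saturated five-membered ring made of N8, N7, N1, C9 and C2, and every group on these atoms stays in place.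

The level and the medium stay the same throughout: B3LYP-D3(BJ)/def2-SVP, in the gas phase; either member's barrier starts from the separated molecules; no structure is optimised anew for the other kind of energy: geometries and harmonic frequencies are those of B3LYP-D3(BJ)/def2-SVP; two barriers that lie 1.0 kcal/mol or less apart count as too close to call; 298.15 K and 1 atm, ideal gas, are the conditions of the free energies; two freely moving molecules have become one body at the saddle point, which trades translation and rotation for vibration, and the free energy counts this trade where the electronic energy does not. Where a member can go endo or exo, its endo transition state is the one taken; the exo paths are not compared here.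

The methyl member comes to a barrier of 7.9 kcal/mol in electronic energy, the cyanomethyl member to one of 6.7 kcal/mol; the gap is 1.2 kcal/mol, and the lower barrier is the cyanomethyl member's.

In free energy, the methyl member has a barrier of 23.4 kcal/mol and the cyanomethyl member one of 22.6 kcal/mol: the two lie 0.8 kcal/mol apart, too close to call.

The methyl member's barrier moves by +15.5 kcal/mol from electronic energy to free energy, the cyanomethyl member's by +15.9 kcal/mol: the gap (the cyanomethyl member's barrier less the methyl member's) goes from -1.2 kcal/mol to -0.8 kcal/mol and so moves by 0.4 kcal/mol.

For the 192 pairs counted in this class, which 165 reactions make up, the same change of the kind of energy moves a barrier by 15.6 kcal/mol in the median and a pair's gap by 0.5 kcal/mol, sizes without sign; eight of ten gaps move by 0.9 kcal/mol or less; 120 of the pairs have a gap that is called in electronic energy: in free energy the order is kept in 101 of these, turned round in none and too close to call in 19; the count takes in this pair too.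

If a further pair of this class is in question, the estimate of the gap in free energy is the gap in electronic energy, to within 0.9 kcal/mol in eight cases of ten; a single barrier is another matter: its median move, 15.6 kcal/mol, is at least twice the gap's, 0.5 kcal/mol; what is counted is what the change of the kind of energy does to a pair's gap, not the error of the harmonic treatment.

Here the gap moves by 0.4 kcal/mol, which is within the allowance of 0.9 kcal/mol; and the order that is called in electronic energy cannot be called in free energy.

How often such an estimate holds was counted on some computed cases of the class; for further cases it may hold less often.

Outside that comparison, on the same geometries, the more reliable ωB97M-V/def2-TZVP gives electronic barriers of 15.4 kcal/mol for the methyl member and 14.4 kcal/mol for the cyanomethyl member.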